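What does this step do, and what barrier belongs to it: `[N-:3]=[N+:4]=[O:6].CCOC(=O)[CH:8]=[C:9](C)C>>CCOC(=O)[C@H:8]1[N:3]=[N:4][O:6][C:9]1(C)C`?

Two bonds have to be made, O6-C9 and N3-C8, and none has to be broken: O6-N4 drops to a single bond, and C9-C8 drops to a single bond. The step drawn here, read from left to right, is a 1,3-dipolar cycloaddition of nitrous oxide to an alkene.

Take the two molecules in turn. Nitrous oxide, `[N-:3]=[N+:4]=[O:6]`, is a chain of three atoms: N3 at one end carries the formal negative charge, N4 in the middle carries the formal positive charge, and O6 stands at the other end. The alkene, `CCOC(=O)[CH:8]=[C:9](C)C`, is an ethyl ester whose double bond joins C8 and C9. C8 carries one hydrogen and the ester group, and C9 carries two methyl groups. The product, `CCOC(=O)[C@H:8]1[N:3]=[N:4][O:6][C:9]1(C)C`, has a new five-membered ring of C8, N3, N4, O6 and C9, and both formal charges are gone. C8 is now a stereocentre bearing N3, the hydrogen and the ester group, and C9 bears O6 and the two methyl groups.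

Gas phase, electronic energies, barriers from the separated molecules; the geometries come from B3LYP-D3(BJ)/def2-SVP. 24.0 kcal/mol at B3LYP-D3(BJ)/def2-SVP, 27.5 kcal/mol at B3LYP-D3(BJ)/def2-TZVP: this step's barrier moves by +3.5 kcal/mol between the two. That move has a median of +3.5 kcal/mol in its class (79 steps computed alike) and runs from +3.0 kcal/mol to +4.1 kcal/mol in eight of ten: this step lies inside that span. For a next step of this class computed alike, add the class's median to its barrier at B3LYP-D3(BJ)/def2-SVP and allow 0.6 kcal/mol either way for the barrier at B3LYP-D3(BJ)/def2-TZVP: eight of ten or more of the counted steps lay inside. This step's own barriers, 24.0 kcal/mol at B3LYP-D3(BJ)/def2-SVP and 27.5 kcal/mol at B3LYP-D3(BJ)/def2-TZVP, differ by 3.5 kcal/mol; once the median is added the distance is 0.0 kcal/mol (the sum: 27.5 kcal/mol): within the allowance. This step is one of the 79 steps counted.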